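Start with the drawing, `COCc1cccc[c:7]1[O:3][C:8](C)=[S:4]>>COCc1cccc[c:7]1[S:4][C:8](C)=[O:3]`: C7 is a carbon of a benzene ring, and the ring carbon next to it carries a methoxymethyl group, a methylene joined to the ring on one side and to a methoxy oxygen on the other. As drawn, from left to right, this step is a 1,3 shift of an aryl group from oxygen to sulfur in O-aryl thiono compounds. On the left stands a thiono ester of a phenol: C7 holds O3, and C8, the carbon between O3 and S4, carries a methyl group and has sulfur as its doubly bonded partner. On the right stands a thioester, with the ring attached through sulfur and a carbonyl group at C8 beside that methyl group. The new bond is C7-S4, between the ring carbon and the sulfur. The bond that is gone is C7-O3, between that ring carbon and the oxygen. Around C8, O3-C8 rises to a double bond and C8-S4 drops to a single bond. S4 now has two carbon neighbours, C7 and C8, while O3 has C8 alone. The two levels differ in how the energy is computed, not in the structures: the geometries are those of B3LYP-D3(BJ)/def2-SVP; the energies are electronic, in the gas phase; each reaction energy is taken between the reactant and the product, each at its lowest located minimum. This step's reaction energy is -10.2 kcal/mol at B3LYP-D3(BJ)/def2-SVP and -12.8 kcal/mol at B3LYP-D3(BJ)/def2-TZVP: the reaction energy shifts by -2.6 kcal/mol. Within the class, over 253 counted steps, the shift has its median at -2.4 kcal/mol; -2.9 kcal/mol to -2.2 kcal/mol holds eight of ten; this step is among those counted and lies inside that span. As to a further step of the class, the estimate of the reaction energy at B3LYP-D3(BJ)/def2-TZVP is the value at B3LYP-D3(BJ)/def2-SVP less 2.4 kcal/mol; 0.5 kcal/mol is the margin (how far that span reaches from its median); that margin is on the change of level alone. For this step the rule yields -10.2 kcal/mol less 2.4 kcal/mol, that is -12.6 kcal/mol, against -12.8 kcal/mol at B3LYP-D3(BJ)/def2-TZVP, 0.2 kcal/mol away, inside the margin; if the 2.4 kcal/mol is left out, the gap comes to 2.6 kcal/mol.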